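Question: for the step `CC(=O)/[CH:5]=[N+:9](/C)[O-:3].O=C1OC[CH:1]=[CH:7]1>>CC(=O)[C@@H:5]1[N:9](C)[O:3][C@@H:1]2COC(=O)[C@H:7]12`, name the bonds that change, then say where the transition state lies and how high the barrier is.

Answer. Start at the reactant end of the path, with the two molecules as drawn. In `CC(=O)/[CH:5]=[N+:9](/C)[O-:3]` a chain of three atoms runs from C5 through N9 to O3. C5 carries an acetyl group and one hydrogen, N9 carries a methyl group and the formal positive charge, and O3 carries the formal negative charge. In `O=C1OC[CH:1]=[CH:7]1` a five-membered ring holds the double bond between C1 and C7. C7 stands next to the ring carbonyl carbon, and C1 stands next to the ring methylene group.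

The step drawn here, read from left to right, is a 1,3-dipolar cycloaddition of a nitrone to an alkene.

Two bonds form, C5-C7 and O3-C1, and the atoms C5, N9, O3, C1 and C7 close a new ring of five atoms in `CC(=O)[C@H:5]1[C@H:7]2C(=O)OC[C@H:1]2[O:3][N:9]1C`. C5-N9 drops to a single bond, and C7-C1 drops to a single bond. The old ring stays whole and shares C7-C1 with the new one. In the drawn structure C5 keeps its acetyl group and N9 keeps its methyl group, while O3 is bonded to both N9 and C1. The transition state of this path is exo, with a carbonyl group turned s-cis to the reacting double bond beside it.

Energies and bond orders enter from here on. The level is B3LYP-D3(BJ)/def2-SVP in the gas phase, the energies are given in electronic energy and a barrier is counted from the complex of the two partners, unless something else is named. The bond orders are of Wiberg's kind, in the IAO basis and the charges are IAO charges.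

Now the path itself, with the eye on the atom pairs C5-C7 and O3-C1. 1% of the way along the stretch of the path in which the bonds change, the electronic energy at B3LYP-D3(BJ)/def2-SVP in the gas phase lies 4.4 kcal/mol above the complex of the two partners; C5-C7 measures 2.89 Å (bond order 0.04), O3-C1 measures 2.48 Å (0.07).

Where does the transition state lie? The two forming bonds have made 44% of their change in bond order at the transition state, on average: by that measure (under 40% early, over 60% late) it is central; where it lies on the way, in per cent of the stretch, is another measure. On that other measure, 55% of the stretch of the path in which the bonds change lies before the transition state.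

The same two atom pairs, C5-C7 and O3-C1, come up again at that place. 55% of the way along the stretch of the path in which the bonds change, the electronic energy at B3LYP-D3(BJ)/def2-SVP in the gas phase lies 16.5 kcal/mol above the complex of the two partners; C5-C7 measures 2.24 Å (bond order 0.36), O3-C1 measures 1.90 Å (0.48). The path goes on beyond the point at 55% of that stretch: the energy there is still 30.5 kcal/mol above the minimum at the product end of the path. The step as a whole comes out at a reaction energy of -14.0 kcal/mol at B3LYP-D3(BJ)/def2-SVP in the gas phase, in electronic energy, between the minima at the two ends of the path.

How high is the barrier? The calculation finds a 16.5 kcal/mol barrier at B3LYP-D3(BJ)/def2-SVP in the gas phase, in electronic energy, above the complex of the two partners. Beside it stands an 18.2 kcal/mol barrier at ωB97M-V/def2-TZVP//B3LYP-D3(BJ)/def2-SVP in the gas phase, in electronic energy, above the complex of the two partners.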